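I start with what is drawn. In `C[O-:2]` a methyl group sits on O2, and O2 carries the negative charge. In `C[CH2:9][F:1]` the atom C9 is a methylene carbon. On C9 sit a methyl group, two hydrogens and F1. The products are `C[O:2][CH2:9]C` and `[F-:1]`. So O2-C9 forms. C9-F1 breaks. The charge that began on O2 ends on F1. One step, two bonds, one saddle point.

Now the question. How high is the barrier? And which barrier do I mean, once I start changing the kind of energy?

I fix a convention before I quote anything: energies are given in electronic energy at ωB97M-V/def2-TZVP//B3LYP-D3(BJ)/ma-def2-SVP (with p functions on hydrogen) in a conductor-like polarizable continuum model of acetonitrile, unless something else is named, and a barrier is counted from the separated molecules; the geometries were optimised in that medium too.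

I commit to the bare number as my reference. For this saddle point the calculation finds a barrier in electronic energy above the separated molecules at ωB97M-V/def2-TZVP//B3LYP-D3(BJ)/ma-def2-SVP (with p functions on hydrogen) in a conductor-like polarizable continuum model of acetonitrile that comes to 14.9 kcal/mol.

Next rung, the zero-point energy. What does it do? Here going from electronic energy to electronic energy with zero-point energy at B3LYP-D3(BJ)/ma-def2-SVP (with p functions on hydrogen) in a conductor-like polarizable continuum model of acetonitrile moves the barrier, counted from the separated molecules, by 0.2 kcal/mol, which counts as about the same.

Next, thermal terms. With those in place I get a barrier in enthalpy above the separated molecules at ωB97M-V/def2-TZVP//B3LYP-D3(BJ)/ma-def2-SVP (with p functions on hydrogen) in a conductor-like polarizable continuum model of acetonitrile that comes to 15.1 kcal/mol.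

Now the next rung. Two molecules meet at one saddle point. What does this rung do to the count? I write the resulting height down as a barrier in free energy (harmonic, 1 atm) above the separated molecules at ωB97M-V/def2-TZVP//B3LYP-D3(BJ)/ma-def2-SVP (with p functions on hydrogen) in a conductor-like polarizable continuum model of acetonitrile that comes to 24.1 kcal/mol. As for the size of the step, going from electronic energy to free energy (harmonic, 1 atm) at B3LYP-D3(BJ)/ma-def2-SVP (with p functions on hydrogen) in a conductor-like polarizable continuum model of acetonitrile raises the barrier, counted from the separated molecules, by 9.2 kcal/mol.

That used every vibration as a harmonic oscillator. There is a second way to treat the soft ones. After Grimme, the entropy of each vibration is placed between that of a harmonic oscillator and that of a free rotor, the softer the vibration the closer to the rotor, while zero-point energy and enthalpy stay harmonic. How does the saddle point respond? Treated this way, it stands at a barrier in free energy (low modes after Grimme, 1 atm) above the separated molecules at ωB97M-V/def2-TZVP//B3LYP-D3(BJ)/ma-def2-SVP (with p functions on hydrogen) in a conductor-like polarizable continuum model of acetonitrile that comes to 24.5 kcal/mol.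

One choice is left, the standard state. I keep the harmonic treatment and switch the state, and the computed value is a barrier in free energy (harmonic, 1 M) above the separated molecules at ωB97M-V/def2-TZVP//B3LYP-D3(BJ)/ma-def2-SVP (with p functions on hydrogen) in a conductor-like polarizable continuum model of acetonitrile that comes to 22.2 kcal/mol. I then switch the state with the Grimme treatment as well, and the same saddle point carries a barrier in free energy (low modes after Grimme, 1 M) above the separated molecules at ωB97M-V/def2-TZVP//B3LYP-D3(BJ)/ma-def2-SVP (with p functions on hydrogen) in a conductor-like polarizable continuum model of acetonitrile that comes to 22.6 kcal/mol.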